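The bonds to be made and broken can be read from the reaction as drawn, `C[C:2]#[N+:3][C-:9](C(F)(F)F)[C:6](C)=[O:7]>>C[c:2]1[n:3][c:9](C(F)(F)F)[c:6](C)[o:7]1`. As drawn, from left to right, this step is a ring closure of a C-acyl nitrile ylide to an oxazole. One bond has to be made, C2-O7, and none has to be broken. The reactant `C[C:2]#[N+:3][C-:9]([C:6](C)=[O:7])C(F)(F)F` is an open chain with two formal charges: N3 carries the positive one and C9 the negative one. C2 bears a methyl group and is bonded to N3. C9 bears a trifluoromethyl group and is bonded to the acyl carbon C6, which bears a methyl group and the carbonyl oxygen O7. The chain runs C2, N3, C9, C6, O7, and the new bond joins its two ends. The product `C[c:2]1[n:3][c:9](C(F)(F)F)[c:6](C)[o:7]1` is an oxazole, a neutral five-membered ring of these atoms with no formal charges. C6-O7 drops to a single bond, and C9-C6 rises to a double bond. C2-N3, drawn as a triple bond in the reactant, is drawn as a double bond in the ring. Nothing was optimised in a solvent model: the gas-phase geometries are kept, and the energy in such a model is computed on them as they are; barriers are told in electronic energy, at B3LYP-D3(BJ)/def2-SVP; as its zero a barrier has the reactant at its lowest located minimum. For this step the calculation gives a barrier of 1.2 kcal/mol in the gas phase and of 1.4 kcal/mol in a conductor-like polarizable continuum model of toluene, and the shift is +0.2 kcal/mol. Among the steps counted for the class, 38 in all, the same change of medium shifts the barrier by +0.6 kcal/mol in the median, and by +0.3 kcal/mol to +0.9 kcal/mol in eight of ten; this step belongs to those counted and lies below that span. For a further step that belongs to this class, the estimate of the barrier in the conductor-like model of toluene is the value in the gas phase plus 0.6 kcal/mol; the margin that goes with the estimate is 0.3 kcal/mol (so far does the span reach from its median); the margin is on the shift alone, not on how true the continuum model is. This step's barrier by the rule is 1.2 kcal/mol plus 0.6 kcal/mol, which is 1.8 kcal/mol, while the conductor-like model of toluene gives 1.4 kcal/mol, and that leaves 0.4 kcal/mol, outside the margin; the barrier in the gas phase, left as it is, lies 0.2 kcal/mol from the value computed in the conductor-like model of toluene: nearer than the rule's estimate.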